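Notes on one fork, for later me. Both paths start from the same two molecules, `[CH:6]#[N+:9][S-:7]` and `C[C:2](C)=[CH:4]c1ccco1`. In the first molecule, C6 is triply bonded to N9, N9 carries the formal plus charge, and S7 at the other end carries the formal minus charge. In the second, C2 bears the two methyl groups, C4 bears the furan ring, and C2 and C4 are joined by a double bond. Both paths join the two ends of the first molecule to the two carbons of that double bond, and both products hold a five-membered ring with sulfur and nitrogen bonded to each other. In both products C2-C4 is a single bond and C6-N9 is drawn double.

What differs is which end goes to which carbon. The methyl-bearing carbon at carbon path makes C6-C2 and S7-C4: `[CH:6]#[N+:9][S-:7].C[C:2](C)=[CH:4]c1ccco1>>C[C:2]1(C)[CH:6]=[N:9][S:7][C@H:4]1c1ccco1`. The methyl-bearing carbon at sulfur path makes C6-C4 and S7-C2: `[CH:6]#[N+:9][S-:7].C[C:2](C)=[CH:4]c1ccco1>>C[C:2]1(C)[S:7][N:9]=[CH:6][C@H:4]1c1ccco1`. In the first product the ring carbon with the two methyl groups is bonded to C6, and in the second it is bonded to S7.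

One convention before going on: by bond order is meant the Wiberg bond order in the IAO basis, at B3LYP-D3(BJ)/def2-SVP. Open questions: how long are the new bonds at each transition state, how far have they come, how high is each barrier, and what tells the two transition states apart?

Read the two distances on each path as a pair. Start with C6-C2 and S7-C4. The optimised structure has 2.14 Å for C6-C2 and 3.10 Å for S7-C4 at the transition state of the methyl-bearing carbon at carbon path, and on average the two forming bonds stand at 26% of their change in bond order. Now the pair C6-C4 and S7-C2. Here the calculation finds 2.19 Å for C6-C4 and 2.81 Å for S7-C2 at the transition state of the methyl-bearing carbon at sulfur path, and on average the two forming bonds stand at 29% of their change in bond order.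

Heights next, with the convention in front: energies are given in electronic energy at ωB97M-V/def2-TZVP//B3LYP-D3(BJ)/def2-SVP in the gas phase, unless something else is named, and a barrier is counted from the separated molecules. Each path has its barrier: the barrier in electronic energy above the separated molecules at ωB97M-V/def2-TZVP//B3LYP-D3(BJ)/def2-SVP in the gas phase on the methyl-bearing carbon at carbon path, 12.3 kcal/mol, and that on the methyl-bearing carbon at sulfur path, 11.6 kcal/mol, are about the same.

Can the calculation separate the two paths? The barrier in electronic energy above the separated molecules at ωB97M-V/def2-TZVP//B3LYP-D3(BJ)/def2-SVP in the gas phase of the methyl-bearing carbon at sulfur path and that of the methyl-bearing carbon at carbon path lie 0.7 kcal/mol apart, which counts as about the same. The methyl-bearing carbon at sulfur path and the methyl-bearing carbon at carbon path lie too close to name a winner.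

Now the two transition states, one question at a time. How much of the bond change has each one reached? The mean share of their change in bond order that the two forming bonds have made at the transition state of the methyl-bearing carbon at carbon path, 26%, and that at the transition state of the methyl-bearing carbon at sulfur path, 29%, are about the same. How evenly do the two forming bonds share that change? The synchronicity at the transition state of the methyl-bearing carbon at carbon path, 0.71, is smaller than that at the transition state of the methyl-bearing carbon at sulfur path, 0.92. Within the pair C6-C2 and S7-C4, which bond has come further? At the transition state of the methyl-bearing carbon at carbon path, C6-C2 is further along than S7-C4. And where does the saddle point stand along each path? The transition state is early in both paths.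

What about the two products? The reaction energy in electronic energy between the separate, relaxed molecules of the two sides at ωB97M-V/def2-TZVP//B3LYP-D3(BJ)/def2-SVP in the gas phase on the methyl-bearing carbon at carbon path, -50.1 kcal/mol, and that on the methyl-bearing carbon at sulfur path, -50.5 kcal/mol, are about the same.

One more pair of barriers to keep in these notes. The barrier in electronic energy above the separated molecules at B3LYP-D3(BJ)/def2-SVP in the gas phase on the methyl-bearing carbon at sulfur path, 7.6 kcal/mol, is higher than that on the methyl-bearing carbon at carbon path, 5.9 kcal/mol.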